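Start with what the drawing can vouch for. The methyl member is `C[C:1](C)=[CH2:3].CC(C)[C:6](=[O:10])[O:2][OH:9]>>C[C:1]1(C)[CH2:3][O:9]1.CC(C)[C:6]([OH:10])=[O:2]`. The alkene `[CH2:3]=[C:1](C)C` carries two methyl groups on C1 and has a methylene end at C3, and the oxygen that moves is O9 of the peroxy acid `CC(C)[C:6](=[O:10])[O:2][OH:9]`. C3-O9, C1-O9 and H9-O10 form; O9-H9 and O9-O2 break. The hydroxymethyl member starts from `[CH2:3]=[C:1](C)CO` instead. One methyl group on C1 has become a hydroxymethyl group. The changed group sits directly on C1, an atom that gains a bond, and the peroxy acid is the same in both reactions.

What could be argued from these structures alone? The forecaster reasoned that the oxygen of the new group would pull electron density from C1 and the double bond. That pull should raise the barrier. The forecaster argued that the hydroxyl hydrogen could also bind to O10 or O2 at the transition state. It reasoned that this contact would be strongest while partial charges were developing on those oxygens. The forecaster concluded that the contact would outweigh the inductive penalty. It expected the hydroxymethyl member to have the lower barrier by a gap that it could put a size on.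

Unless something else is named, barriers are counted from the separated molecules and given in electronic energy, in the gas phase, at ωB97M-V/def2-TZVP//B3LYP-D3(BJ)/def2-SVP. On the direction of the effect, the blind forecast that the hydroxymethyl member would have the lower barrier holds: the barrier in electronic energy above the separated molecules at ωB97M-V/def2-TZVP//B3LYP-D3(BJ)/def2-SVP in the gas phase for the methyl member, 21.8 kcal/mol, is higher than that for the hydroxymethyl member, 20.1 kcal/mol. How wide is the gap? In the calculation, the barrier in electronic energy above the separated molecules at ωB97M-V/def2-TZVP//B3LYP-D3(BJ)/def2-SVP in the gas phase of the hydroxymethyl member lies 1.7 kcal/mol below that of the methyl member. The blind forecast of 2.0 kcal/mol for the gap by which the hydroxymethyl member would lie below the other, both barriers taken in electronic energy above the separated molecules at ωB97M-V/def2-TZVP//B3LYP-D3(BJ)/def2-SVP in the gas phase, came out 0.3 kcal/mol too large, which counts as a hit.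

An energy gap leaves open what the bonds are doing at the saddle point, so that has to be asked separately. The bond orders are of Wiberg's kind, in the IAO basis, at B3LYP-D3(BJ)/def2-SVP. The group stands on C1. The bond to ask about is C1-O9. C1-O9 is further along than O9-H9 at the transition state of the methyl member. At the transition state of the hydroxymethyl member, O9-O2 is further along than C1-O9.

What of C3-O9, at the methylene end? C3-O9 is further along than O9-H9 at the transition state of the methyl member, and at the transition state of the methyl member, H9-O10 is less advanced than C3-O9. C3-O9 is further along than O9-H9 at the transition state of the hydroxymethyl member, and C3-O9 is further along than H9-O10 at the transition state of the hydroxymethyl member.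

And the bond between the two peroxide oxygens? At the transition state of the methyl member, O9-H9 is less advanced than O9-O2. O9-O2 is further along than O9-H9 at the transition state of the hydroxymethyl member.

Can the two members be told apart by progress along these bonds? Set side by side, the two members are about the same in the mean share of their change in bond order that the several forming and breaking bonds have made, the share of its change in bond order that C3-O9 has made, the share of its change in bond order that C1-O9 has made, the share of its change in bond order that H9-O10 has made, the share of its change in bond order that O9-H9 has made, the share of its change in bond order that O9-O2 has made and the synchronicity, all at the transition state. As for the position of the saddle point on the path, the transition state is early in both members.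

Where does the step end? For the two sides of the reaction, the reaction energy in electronic energy between the separate, relaxed molecules of the two sides at ωB97M-V/def2-TZVP//B3LYP-D3(BJ)/def2-SVP in the gas phase for the methyl member, -50.7 kcal/mol, is higher than that for the hydroxymethyl member, -53.0 kcal/mol.

One check remains: what does the level used for the geometries say about the two barriers? The barrier in electronic energy above the separated molecules at B3LYP-D3(BJ)/def2-SVP in the gas phase for the hydroxymethyl member, 6.6 kcal/mol, is lower than that for the methyl member, 10.6 kcal/mol.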